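The moving part in each molecule below is a single bond joining a carbon of a fused six-membered ring system to a carbon of a five-membered aromatic ring. The first molecule is `COc1cc2nc[n:3][c:1](-[c:6]3[cH:8][nH]c4[c:7]3[cH:2]c(c(F)c4)C)[c:5]2[cH:4]c1OC`, compound P, in which C6-C1 ties a quinazoline with methoxy groups on adjacent carbons of its benzene ring to an indole with neighbouring methyl and fluoro groups on its benzene ring. The second is `[c:11]1(ncccc1)-[c:15]1[c:17]([c:18]2n(CC[CH2:10]2)n1)-[c:12]1[cH:13]cnc2cc(c[cH:14][c:16]12)OCCCl`, compound Q, in which C12-C17 ties a quinoline with a chloroethoxy group on its benzene ring to a pyrazole fused to a saturated five-membered ring. In each the step is the passage of two joined aromatic rings through one plane. The drawings share a pattern at the axis: a six-membered ring on one side, a five-membered ring on the other, and each of those rings is part of a fused system. The structures and energies were taken from OrbMol v2, which is a neural network potential. The atoms flanking each axis come next. Of the four atoms beside the axis of compound P, C5 belongs to a fused ring, N3 is bare, C7 belongs to a fused ring and C8 bears a hydrogen. Around C12-C17 of compound Q, C13 bears a hydrogen, C16 belongs to a fused ring, C18 belongs to a fused ring and C15 bears an aryl ring. Read together, these descriptions part at N3 against C13 and at C8 against C15, while the ring-fusion carbons appear on both axes. The aryl ring on C15 is a pyridine, attached through C11, a carbon bonded to the pyridine nitrogen. The molecules differ in more than the groups next to the axis. Hydrogens on the fused rings also matter for the contacts: H2 lies on a carbon bonded to C7, H4 on a carbon bonded to C5, H14 on a carbon bonded to C16, and H10 on the saturated ring carbon bonded to C18. The computed paths show which atoms meet as each ring passes through the plane of the other. In the flat form of compound P C7 lines up with N3, and C8 with C5. In the flat form of compound Q C16 lines up with C18, and C13 with C15. The path of compound P comes first. The twist about C6-C1 of compound P moves from about 35° through 0° at the top to about 35°. The torsion C7-C6-C1-C5 of compound P measures 180° at the top. On the edge where C7 of compound P faces N3, the closest contact at the top is H2···N3 at 2.33 Å. Where C8 of compound P passes C5, the nearest approach is H8···H4 at 1.74 Å. C6-C1 of compound P stays at 1.47 Å throughout. At the outset the angle C7-C6-C1 of compound P is 126°, at the top 125°, at the finish 126°. Values are gas-phase electronic energy, counted from the starting form. The passage through the plane takes a climb of 3.2 kcal/mol to the saddle point for compound P. One starting conformer of each molecule was followed. The end minus the start of compound P comes to 0.0 kcal/mol, and the two count as level. The potential was trained to match ωB97M-V/def2-TZVPD. The path of compound Q involves the pyridine ring as well as the main axis. At the top the twist of one ring against the other of compound Q comes to 8°; it is about 65° at the outset and about 55° at the finish. C15-C11 of compound Q turns as well on the way. Where C16 of compound Q passes C18, H14···H10 closes to 1.91 Å at the top. The route over the top of this molecule requires a climb of 14.1 kcal/mol to the saddle point for compound Q. Each molecule has a single located saddle point here, and others may exist. The second minimum of compound Q sits 2.1 kcal/mol above the first. The barrier of compound Q is 10.9 kcal/mol higher than that of compound P.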